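The pentafluorophenyl member: `C[C@@H:4]1[C:1](=O)[CH:9]=[C:3]1c1c(F)c(F)c(F)c(F)c1F>>C/[CH:4]=[C:3](/c1c(F)c(F)c(F)c(F)c1F)[CH:9]=[C:1]=O`. The 4-methoxyphenyl member: `COc1ccc([C:3]2=[CH:9][C:1](=O)[C@H:4]2C)cc1>>COc1ccc(/[C:3]([CH:9]=[C:1]=O)=[CH:4]/C)cc1`.

One class holds both reactions shown: taken from left to right as drawn, either one is an electrocyclic ring opening of a cyclobutenone to a vinylketene.

Same in both: the left-hand side is a four-membered ring of C1, C9, C3 and C4, with C1 the carbonyl carbon, a double bond between C9 and C3, and a methyl group on C4. The right-hand side of each is an open chain running C4, C3, C9, C1, with the oxygen at the C1 end.

Bond changes, identical for the two members: C1-C4 breaks, and that opens the ring. C1-C9 rises to a double bond, so C1 ends up with two double bonds, one to C9 and one to oxygen. C3-C4 rises to a double bond. C9-C3 drops to a single bond. Each new double bond lies between atoms already joined on the left-hand side, so no new connection appears between atoms.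

The one thing changed is the group on C3: a pentafluorophenyl ring in the pentafluorophenyl member, a 4-methoxyphenyl ring in the 4-methoxyphenyl member. On each side of each reaction, that group is bonded directly to C3, which is itself an atom whose bonds change. In the 4-methoxyphenyl member, the methoxy group stands para to the bond to C3. In the pentafluorophenyl member, fluorine occupies all five free ring positions.

Either member's reaction energy is a difference between the reactant and the product, each at its lowest located minimum: right-hand side less left-hand side; the four reaction energies are computed at B3LYP-D3(BJ)/def2-SVP for the gas phase; a difference of 1.0 kcal/mol or less is too close to call; above that, the lower reaction energy is the more negative or less positive one; reactants and products keep the structures optimised at B3LYP-D3(BJ)/def2-SVP, where their harmonic frequencies are computed as well; in the zero-point-corrected energy each molecule's electronic energy is raised by the zero-point energy of its harmonic vibrations.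

The reaction energies in electronic energy are 0.5 kcal/mol (the pentafluorophenyl member) and 2.6 kcal/mol (the 4-methoxyphenyl member); the difference comes to 2.1 kcal/mol, and the lower value belongs to the pentafluorophenyl member.

The pentafluorophenyl member has a reaction energy of -1.0 kcal/mol in the zero-point-corrected energy, the 4-methoxyphenyl member one of 1.3 kcal/mol, so that the pentafluorophenyl member lies 2.3 kcal/mol lower.

Run the 4-methoxyphenyl member's reaction forwards and the pentafluorophenyl member's backwards, on paper: the energy of that exchange is the 4-methoxyphenyl member's reaction energy less the pentafluorophenyl member's.

From electronic energy to the zero-point-corrected energy, -1.5 kcal/mol is the shift of the pentafluorophenyl member's reaction energy and -1.3 kcal/mol that of the 4-methoxyphenyl member's; the difference between the two changes by 0.2 kcal/mol, from +2.1 kcal/mol to +2.3 kcal/mol.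

The count for this class covers 275 pairs built from 256 reactions: one reaction energy shifts by 1.1 kcal/mol and a pair's difference by 0.2 kcal/mol (median sizes); in eight pairs out of ten the difference changes by 0.4 kcal/mol at most; a lower member is named in electronic energy in 198 pairs; in the zero-point-corrected energy that member stays lower in 193, gives way in none, and the call is too close in 5; this pair was itself counted.

If the pair is a new one of this class, estimate the difference in the zero-point-corrected energy by the one in electronic energy; eight times out of ten the two lie within 0.4 kcal/mol; of the 198 ranked pairs the ranking survives in 193; the 0.2 kcal/mol of a difference compares with 1.1 kcal/mol for a reaction energy on its own: at least double; the accuracy of the harmonic treatment is not what these counts test.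

This pair's own difference changes by 0.2 kcal/mol between the two settings, within the rule's 0.4 kcal/mol; the pentafluorophenyl member stays the lower member, in electronic energy and in the zero-point-corrected energy.

How often such an estimate holds was counted on some computed cases of the class; for further cases it may hold less often.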